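`C[C:8]1(C)[O:9][CH:1]=[C:4]1c1cccc(C(F)(F)F)c1`

What happens to O9-C8, O9-C1, C4-C8 and C1-C4 in `C[C:8]1(C)[O:9][CH:1]=[C:4]1c1cccc(C(F)(F)F)c1>>C[C:8](C)=[C:4](c1cccc(C(F)(F)F)c1)[CH:1]=[O:9]`?

The step drawn here, read from left to right, is a four-electron ring opening of a 2H-oxete.

Start on the left. The reactant is a four-membered ring of one oxygen and three carbons, running C8, O9, C1, C4 and back to C8. Three of its ring bonds are drawn single, and the one between C1 and C4 is drawn double. C8 carries two methyl groups. C1 carries one hydrogen. C4 carries a phenyl ring, and that phenyl ring has a trifluoromethyl group meta to C4. Neither molecule has a formal charge.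

Now the right side. The product is an open-chain aldehyde and an isomer of the reactant, with nothing added and nothing lost. C1 is its carbonyl carbon and O9 its carbonyl oxygen. The four reacting atoms now form a chain with C8 at one end and O9 at the other, and the drawn bonds along it run double, single, double.

Here is the bookkeeping, bond by bond. O9-C8 breaks, and it is the one bond that is gone. No pair of atoms is newly joined: the other three changes fall on bonds present on both sides. O9-C1 rises to a double bond. C4-C8 rises to a double bond. C1-C4 drops to a single bond.

Reaction energies are differences between the reactant and the product, each at its lowest located minimum; all energies are electronic energies in the gas phase; the geometries come from B3LYP-D3(BJ)/def2-SVP and stay the same at both levels.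

At B3LYP-D3(BJ)/def2-SVP this step's reaction energy is -18.7 kcal/mol; at ωB97M-V/def2-TZVP it is -16.3 kcal/mol; that is a shift of +2.4 kcal/mol.

Within the class, over 319 counted steps, shifts run from +2.6 kcal/mol to +5.8 kcal/mol in eight cases of ten, with a median of +4.3 kcal/mol; this step, one of those counted, lies under that span.

As to a further step of the class, its reaction energy at B3LYP-D3(BJ)/def2-SVP plus 4.3 kcal/mol stands for the one at ωB97M-V/def2-TZVP, give or take 1.7 kcal/mol (how far the span above reaches from its median); such a margin covers the move from one level to the other and says nothing of the error left at the second.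

On this step: -18.7 kcal/mol plus 4.3 kcal/mol gives -14.4 kcal/mol; the calculation at ωB97M-V/def2-TZVP has -16.3 kcal/mol, 1.9 kcal/mol away, outside the margin.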